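`Br[CH2:8][C:6]([CH:3]=[N+:1]=[N-:9])=[O:2]`

The carbonyl carbon C6 is the centre of the drawing. It holds O2 by a double bond and has two carbon neighbours: C8, a methylene carbon that carries the bromine, and C3, the diazo carbon. C3 bears one hydrogen and a double bond to N1. N1 carries the formal plus charge and is double-bonded in turn to the terminal N9, which carries the formal minus. So a diazo group and a bromomethyl group sit on the two sides of one ketone. As drawn: `Br[CH2:8][C:6]([CH:3]=[N+:1]=[N-:9])=[O:2]>>[N:9]#[N:1].Br[CH2:8][CH:3]=[C:6]=[O:2]`. As drawn, from left to right, this step is a Wolff rearrangement.

Left of the arrow stands a single molecule, the diazoketone `[N-:9]=[N+:1]=[CH:3][C:6](=[O:2])[CH2:8]Br`. Right of the arrow stand two: dinitrogen, `[N:9]#[N:1]`, made of N1 and N9, and the ketene `[O:2]=[C:6]=[CH:3][CH2:8]Br`, which holds all three carbons, the bromine and O2. Two bonds break: C3-N1 and C8-C6. One bond forms: C8-C3. The two nitrogens leave C3 as a pair, and N1-N9, double as drawn on the left, is a triple bond on the right. The bromomethyl group changes carbon, from C6 to its neighbour C3, and the bromine stays on C8 throughout. C6-C3, single as drawn on the left, rises to a double bond. New in the ketene: C3 bears C8, its hydrogen and the double bond to C6, while C6 bears C3 and O2 and nothing else. Neither product carries a formal charge.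

Both barriers count from the reactant at its lowest located minimum, at B3LYP-D3(BJ)/def2-SVP in the gas phase, with geometries and harmonic frequencies of that level; in this class one molecule passes through the saddle point. Vibrations keep half a quantum each even at absolute zero: the zero-point energy; its change on the way to the saddle point goes into the barrier. This reaction's barrier: 46.7 kcal/mol in electronic energy, 42.9 kcal/mol with zero-point energy; the correction is -3.8 kcal/mol. 104 reactions counted for the class: a median correction of -3.6 kcal/mol, four in five between -3.9 kcal/mol and -3.3 kcal/mol. A margin of 0.3 kcal/mol around the electronic barrier less 3.6 kcal/mol took in at least four in five of these reactions: keep it for a further reaction. Here: 46.7 kcal/mol less 3.6 kcal/mol leaves 43.1 kcal/mol, against 42.9 kcal/mol computed: 0.2 kcal/mol apart, inside the margin. With the geometries unchanged, a better level, ωB97M-V/def2-TZVP, gives this step an electronic barrier of 36.3 kcal/mol.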